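`C1CC1c1onc(C([N:1]([CH:2]2[CH2:6][CH2:3][O:7][CH2:5][CH2:4]2)C2CCCCC2)=O)c1`

A: Start with the rings. An isoxazole bears a cyclopropyl group on the carbon beside its ring oxygen and a carbonyl on the carbon beside its ring nitrogen. That carbonyl joins an amide nitrogen, N1, which also holds a cyclohexyl ring and, through C2, a tetrahydropyran ring.

B: Drawn out, it reads `C1CC1c1onc(C([N:1]([CH:2]2[CH2:6][CH2:3][O:7][CH2:5][CH2:4]2)C2CCCCC2)=O)c1`.

A: Both geometries and energies are those of OrbMol v2 (a neural network potential).

B: Which part moves here?

A: The motion is a tetrahydropyran ring moving out of its chair. Its atoms run C6-C3-O7-C5-C4-C2, with O7 across the ring from C2. N1 is the ring's only substituent, and the carbonyl and the cyclohexyl ring sit beside it, one bond further from C2.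

B: The drawing leaves the shapes open. How does N1 sit at the start, and where does the ring end?

A: The chair is the one in which N1 on C2 is equatorial. From the chair the ring goes over to a twist-boat.

B: How deep is the pucker along the way?

A: In the chair the ring's puckering amplitude is 0.57 Å, at the top 0.60 Å, in the twist-boat 0.78 Å.

B: And how high is the top?

A: Gas-phase electronic energy is meant, counted from the starting form, save where noted. The ring crosses a barrier of 10.4 kcal/mol in electronic energy. The barrier comes from one starting conformer. The same step carries a free energy barrier of 10.3 kcal/mol at 298 K (low modes treated after Grimme).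

B: Where does the twist-boat lie against the chair?

A: The second minimum sits 4.1 kcal/mol above the first in electronic energy. In free energy at 298 K the end lies at 4.2 kcal/mol against the start. The twist-boat needs 6.3 kcal/mol in electronic energy for the reverse step.

B: What stands behind these energies?

A: The potential stands in for ωB97M-V with def2-TZVPD.

B: And what lies outside this path?

A: Other ways out of this chair, and the other chair, were not computed.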